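What sits on the reacting atoms? You can read that off the drawing: `O=c1o[cH:8][cH:9][cH:5][c:6]1C(F)(F)F.Br[C:2]#[CH:3]>>O=C1O[C@@H:8]2[CH:9]=[CH:5][C@@:6]1(C(F)(F)F)[C:2](Br)=[CH:3]2`. The step drawn here, read from left to right, is a Diels-Alder reaction of a 2-pyrone with an alkyne. On the pyrone, C6 carries the trifluoromethyl group and is bonded to the carbonyl carbon. C8, at the other end of the diene unit, carries one hydrogen and is bonded to the ring oxygen. C5 and C9, each with one hydrogen, link these two ends. And the alkyne? It is bromoacetylene: C2 carries the bromine and C3 carries a hydrogen. Which bonds change? Two bonds form, C6-C2 and C8-C3, and they tie the alkyne carbons across the pyrone ring. C6 then has four carbon neighbours: the carbonyl carbon, the trifluoromethyl carbon, C5 and C2. In the ring, C6-C5 drops to a single bond, C9-C8 drops to a single bond as well, and C5-C9 rises to a double bond. The triple bond C2-C3 becomes a double bond. What does the product look like? C6 and C8 are its bridgehead atoms, joined by three two-atom bridges: the lactone unit, C5-C9 and C2-C3. Barriers are told in electronic energy, at B3LYP-D3(BJ)/def2-SVP; the zero of every barrier is the separated molecules; every structure stays as optimised in the gas phase; a solvent model changes the energy alone. This step's barrier is 20.5 kcal/mol in the gas phase and 20.8 kcal/mol in a conductor-like polarizable continuum model of toluene: the change of medium shifts the barrier by +0.3 kcal/mol. Looking at all 389 counted steps of this class, the median of the shifts is +0.7 kcal/mol, and +0.3 kcal/mol to +1.2 kcal/mol is the span of eight in ten; this step belongs to those counted and lies at the lower edge of that span. Should a further step of the class come up, to get the barrier in the conductor-like model of toluene, add 0.7 kcal/mol to the one in the gas phase, the margin being 0.5 kcal/mol, the farthest that the span runs from its median; that margin is on the change of medium alone; with 0.5 kcal/mol of margin on 0.7 kcal/mol, eight cases of ten share the sign of the shift, while its size runs from +0.3 kcal/mol to +1.2 kcal/mol. Carried out on this step, the rule gives 20.5 kcal/mol plus 0.7 kcal/mol, that is 21.2 kcal/mol, beside 20.8 kcal/mol computed in the conductor-like model of toluene, a distance of 0.4 kcal/mol, inside the margin; had nothing been added, only 0.3 kcal/mol would lie between the two: this step is served better without the rule.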